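In `[H]/[N:3]=[CH:1]/[CH:7]=[C:5]=C.N=[CH2:2]>>[H]/N=[CH:2]/[C:5](=C)/[CH:7]=[CH:1]\[NH2:3]`, which bonds change, and how far do the two calculations of its barrier stand apart?

Two bonds have to be made, C5-C2 and N3-H2, and one has to be broken, C2-H2. A carbon-carbon bond forms, a hydrogen-nitrogen bond forms, a carbon-hydrogen bond breaks, a carbon-carbon single bond becomes a double bond, a carbon-carbon double bond becomes a single bond and a carbon-nitrogen double bond becomes a single bond: this pattern the step shares with the other members of its class, steps that start from two molecules, all from a public data set, all recomputed alike. In the steps of one class the same bonds change and the same ones share an atom; the members have at most 9 non-hydrogen atoms.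

Take the two molecules in turn. In the one that carries the allene, the chain runs from N3, an imine nitrogen with one hydrogen, through C1 to C7. C1 and C7 each carry one hydrogen, and C7 is double-bonded to C5, the middle carbon of the allene, which holds a methylene end on its other side. The second molecule is methanimine: its carbon C2 carries H2 and one further hydrogen, and is double-bonded to a nitrogen with a hydrogen of its own.

C5 takes up C2, and H2 leaves C2 for N3. Along the chain, N3-C1 drops to a single bond, C7-C1 rises to a double bond, and C5-C7 drops to a single bond. At the saddle point the reacting atoms form a ring of six atoms. New in the product are an amino group at C1, made of N3 with the former H2 as its second hydrogen, and an imine carbon C2 with one hydrogen left, now attached to C5.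

Gas phase, electronic energies, barriers from the separated molecules; the geometries come from B3LYP-D3(BJ)/def2-SVP. The barrier of this step: 33.2 kcal/mol at B3LYP/def2-SVP; 27.4 kcal/mol at B3LYP-D3(BJ)/def2-SVP; the move, -5.8 kcal/mol. The class's own record, 51 steps computed alike: a median move of -6.1 kcal/mol, eight of ten from -7.5 kcal/mol to -5.0 kcal/mol: this step lies inside that span. The barrier at B3LYP/def2-SVP with the class's median added came within 1.4 kcal/mol of the barrier at B3LYP-D3(BJ)/def2-SVP in eight of ten or more of these steps: allow for as much on a next step of the class. Left as it stands, this step's 33.2 kcal/mol at B3LYP/def2-SVP lies 5.8 kcal/mol from its barrier at B3LYP-D3(BJ)/def2-SVP; adding the median gives 27.1 kcal/mol and leaves 0.3 kcal/mol: within the allowance. This step belongs to the 51 steps counted.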